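The question is which bonds change in `C[CH2:7][C:2]Cl>>C/[CH:7]=[CH:2]\Cl`, how high the barrier of this step is, and where the step stands among those of its class. H7-C2 has to form and H7-C7 has to break. As drawn, from left to right, this step is a 1,2-shift of hydrogen in a singlet carbene. The reactant is an open chain of three carbon atoms with a chlorine on one end. That end atom, C2, is the carbene carbon: it is drawn with two bonds, one to chlorine and one to C7, and it bears no hydrogen. Its neighbour C7 is a methylene carbon: it bears H7, a second hydrogen and a methyl group, and a single bond joins it to C2. The methyl carbon and the chlorine each lie one bond beyond the reacting atoms. No formal charge is drawn on any atom, and neither side of the reaction has a ring. Reactant and product are isomers: no atom enters or leaves. H7 passes from C7 to the adjacent atom C2. The second hydrogen and the methyl group stay on C7, the chlorine stays on C2, and no bond to any of these three changes. C7-C2 rises to a double bond. C2 starts with two neighbours and ends with three; C7 starts with four neighbours and ends with three. In the product, C2 bears the former H7 and the chlorine, C7 bears the methyl group and one hydrogen, and the methyl group and the chlorine are drawn cis across the new double bond. Both barriers are electronic energies in the gas phase, counted from the reactant at its lowest located minimum, on geometries from B3LYP-D3(BJ)/def2-SVP. The barrier of this step: 8.5 kcal/mol at B3LYP-D3(BJ)/def2-SVP; 8.9 kcal/mol at B3LYP-D3(BJ)/def2-TZVP; the move, +0.4 kcal/mol. Eight of ten of the 117 steps of its class computed alike show a move between +0.3 kcal/mol and +1.8 kcal/mol, with a median of +1.0 kcal/mol: this step lies inside that span. The barrier at B3LYP-D3(BJ)/def2-SVP with the class's median added came within 0.8 kcal/mol of the barrier at B3LYP-D3(BJ)/def2-TZVP in eight of ten or more of these steps: allow for as much on a next step of the class. For this step the sum is 9.5 kcal/mol and the barrier at B3LYP-D3(BJ)/def2-TZVP 8.9 kcal/mol: 0.6 kcal/mol apart, within the allowance; taken as it is, the barrier at B3LYP-D3(BJ)/def2-SVP misses that at B3LYP-D3(BJ)/def2-TZVP by 0.4 kcal/mol; this step is one of the 117 steps counted.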